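The question: for `O=[N+]([O-])c1cccc(/[CH:4]=[CH:7]\[CH2:6][O:5][CH:9]=[CH2:1])c1>>O=[N+]([O-])c1cccc([C@@H:4]([CH2:1][CH:9]=[O:5])[CH:7]=[CH2:6])c1`, how high is the barrier, and how far does that number differ from level to level on a single set of optimised structures?

The bond C1-C4 has to form and O5-C6 has to break. C1 is the methylene end of the vinyl group on O5, and C4 is the alkene carbon that carries the ring with the nitro group. Along the chain between them, C9-O5 rises to a double bond and C6-C7 rises to a double bond, while C1-C9 drops to a single bond and C7-C4 drops to a single bond. The product therefore has an aldehyde end at C9 and a vinyl group, made of C7 and C6, on C4. As drawn, from left to right, this step is a Claisen-type [3,3]-sigmatropic rearrangement of an allyl vinyl or allyl aryl ether, sulfide or amine.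

The saddle point and the minima on both sides were optimised at B3LYP-D3(BJ)/def2-SVP in the gas phase. At that saddle point the reacting atoms C1, C9, O5, C6, C7 and C4 form a ring of six atoms, in a boat. Every other level below is a single point on those same structures.

Two questions stand open. How high is the barrier at the level of the optimisation, and what does the reaction energy come to? What do the other levels give for each, and what is the shift against that reference?

Unless something else is named, an energy here is an electronic energy at B3LYP-D3(BJ)/def2-SVP in the gas phase and a barrier is counted from the reactant at its lowest located minimum. The step has to pass a 34.4 kcal/mol barrier in electronic energy above the reactant at its lowest located minimum at B3LYP-D3(BJ)/def2-SVP in the gas phase. Between its two ends the calculation finds a reaction energy of -14.2 kcal/mol in electronic energy between the reactant and the product, each at its lowest located minimum at B3LYP-D3(BJ)/def2-SVP in the gas phase.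

Taken one functional after another, the single points begin with the level that carries the same functional name as the optimisation and a different basis set. Here the step has a 36.0 kcal/mol barrier in electronic energy above the reactant at its lowest located minimum at B3LYP/6-31G(d)//B3LYP-D3(BJ)/def2-SVP in the gas phase. Its two ends stand at a reaction energy of -13.2 kcal/mol in electronic energy between the reactant and the product, each at its lowest located minimum at B3LYP/6-31G(d)//B3LYP-D3(BJ)/def2-SVP in the gas phase. With B3LYP-D3(BJ)/def2-SVP as the reference, B3LYP/6-31G(d)//B3LYP-D3(BJ)/def2-SVP gives a barrier, counted from the reactant at its lowest located minimum, that is 1.6 kcal/mol higher, in electronic energy in the gas phase.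

The next single point keeps the basis set of the optimisation and changes the functional. It yields a 38.1 kcal/mol barrier in electronic energy above the reactant at its lowest located minimum at PBE0-D3(BJ)/def2-SVP//B3LYP-D3(BJ)/def2-SVP in the gas phase. For the whole step there is a reaction energy of -15.8 kcal/mol in electronic energy between the reactant and the product, each at its lowest located minimum at PBE0-D3(BJ)/def2-SVP//B3LYP-D3(BJ)/def2-SVP in the gas phase. With B3LYP-D3(BJ)/def2-SVP as the reference, PBE0-D3(BJ)/def2-SVP//B3LYP-D3(BJ)/def2-SVP gives a barrier, counted from the reactant at its lowest located minimum, that is 3.7 kcal/mol higher, in electronic energy in the gas phase.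

The remaining two single points share one functional and differ in basis set. The first of them comes to a 39.6 kcal/mol barrier in electronic energy above the reactant at its lowest located minimum at ωB97X-D/6-311+G(d,p)//B3LYP-D3(BJ)/def2-SVP in the gas phase. It places the product at a reaction energy of -17.8 kcal/mol in electronic energy between the reactant and the product, each at its lowest located minimum at ωB97X-D/6-311+G(d,p)//B3LYP-D3(BJ)/def2-SVP in the gas phase. With B3LYP-D3(BJ)/def2-SVP as the reference, ωB97X-D/6-311+G(d,p)//B3LYP-D3(BJ)/def2-SVP gives a barrier, counted from the reactant at its lowest located minimum, that is 5.2 kcal/mol higher, in electronic energy in the gas phase. The second comes to a 40.4 kcal/mol barrier in electronic energy above the reactant at its lowest located minimum at ωB97X-D/def2-TZVP//B3LYP-D3(BJ)/def2-SVP in the gas phase. Its product stands at a reaction energy of -16.5 kcal/mol in electronic energy between the reactant and the product, each at its lowest located minimum at ωB97X-D/def2-TZVP//B3LYP-D3(BJ)/def2-SVP in the gas phase. With B3LYP-D3(BJ)/def2-SVP as the reference, ωB97X-D/def2-TZVP//B3LYP-D3(BJ)/def2-SVP gives a barrier, counted from the reactant at its lowest located minimum, that is 6.0 kcal/mol higher, in electronic energy in the gas phase.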